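How far along its path does the saddle point of this step lie, and does this step go with its class?

We begin at the reactant end of the path, before any bond has started to change, with the reaction as drawn: `FC(F)(F)c1ccc([C:8]2=[CH:6][C@H:9]3O[C@@H:5]2[CH:3]=[CH:1]3)cc1>>FC(F)(F)c1ccc([C:8]#[CH:6])cc1.o1[cH:9][cH:1][cH:3][cH:5]1`. As drawn, from left to right, this step is a retro-Diels-Alder loss of an alkyne from a 7-oxanorbornadiene to a furan.

Take the reactant on its own. C9 and C5 are the two bridgeheads of a bicycle, and each carries one hydrogen and the bridging oxygen. Three bridges join them: the oxygen, a two-carbon bridge through C1 and C3, and a two-carbon bridge through C6 and C8. C9 is bonded to C1 and C6, and C5 is bonded to C3 and C8. Each two-carbon bridge holds one double bond, C1-C3 in the one and C8-C6 in the other.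

Now the groups on these atoms. C1, C3 and C6 each carry one hydrogen. C8 carries the one substituent of the molecule, a benzene ring with a trifluoromethyl group at its para position. That aryl group therefore stands on an alkene carbon, directly next to the bridgehead C5.

Reading around the carbons alone gives a six-membered ring: C5, C8, C6, C9, C1, C3. Every one of the six bonds of that ring changes in this step. Two of them break, C9-C6 and C5-C8, and these two flank C8-C6 in the ring. They differ in where they end: C5-C8 ends on the carbon with the aryl group, C9-C6 on the carbon with a hydrogen. No new bond joins atoms that were apart. C8-C6 rises to a triple bond, and C8 and C6 leave as the alkyne `[CH:6]#[C:8]c1ccc(C(F)(F)F)cc1`, with the aryl group on C8 and the hydrogen on C6. In the five-membered ring left behind, C9-C1 rises to a double bond, C3-C5 rises to a double bond, and C1-C3 drops to a single bond. That ring is furan, `[cH:3]1[cH:1][cH:9]o[cH:5]1`, with the oxygen still bonded to C9 and C5, and with one hydrogen on each of its four carbons. The aryl ring and its trifluoromethyl group keep all their bonds as drawn.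

Energies are electronic, at B3LYP-D3(BJ)/def2-SVP in the gas phase, counted from the minimum at the reactant end of the path; how far a bond has come means the share made of its change in Wiberg bond order between the path's two ends. 34.6 kcal/mol up to the saddle point, +5.5 kcal/mol from end to end of the path. The saddle point has C9-C6 at 1.92 Å (bond order 0.53) and C5-C8 at 2.41 Å (bond order 0.27). There the two breaking bonds have come 59% of their way on the mean; in its class, 90 steps computed alike, the median is 60% and eight of ten lie between 59% and 62%: this step lies at the lower edge of that span, within a point of its end. Of these steps the half with a reaction energy of +11.2 kcal/mol or under has its saddle points at a median of 60%, the other half at 61%: within a point of each other: in this class the two halves do not part; this step is of the less uphill half. Three classes, computed alike and ordered by their median reaction energies, each with that median and, behind it, the median of how far the bonds have come at its saddle points: a Diels-Alder reaction, 3,848 steps: -34.9 kcal/mol, 35%; a transfer of two hydrogens from an amine borane to an imine, 36 steps: -19.1 kcal/mol, 38%; this step's class, 90 steps: +11.2 kcal/mol, 60%. On a next step of this step's class allow for 2 points to either side of the class's median: eight of ten or more of its steps lie within that.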